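`O=c1o[cH:1][cH:6][cH:4][cH:5]1.[CH:8]#[CH:3]>>O=C1O[C@H:1]2[CH:6]=[CH:4][C@@H:5]1[CH:8]=[CH:3]2`

`O=c1o[cH:1][cH:6][cH:4][cH:5]1.CS[C:3]#[CH:8]>>CS[C:3]1=[CH:8][C@H:5]2C(=O)O[C@@H:1]1[CH:6]=[CH:4]2`

The pair shown is made of two reactions of a single class: from left to right as drawn, a Diels-Alder reaction of a 2-pyrone with an alkyne each time.

The hydrogen member and the methylthio member share one left-hand molecule, the pyrone: a six-membered ring of five carbons and one oxygen, with C1 bonded to the ring oxygen and C5 bonded to the carbonyl carbon. Beside it stands the alkyne, with its triple bond C8-C3. In the hydrogen member, each end of that bond carries hydrogen. In the methylthio member, C8 carries hydrogen and C3 carries the methylthio group, bonded through sulfur. The right-hand side of each reaction is one bicyclic molecule. It has two bonds that the left-hand side lacks, C5-C8 and C1-C3, both single. No pair of bonded atoms is parted. C8-C3 is a double bond on the right-hand side, C6-C1 and C5-C4 each drop to a single bond, and C4-C6 rises to a double bond. C1 and C5 are now linked by three two-atom bridges: the ring oxygen with the carbonyl carbon, C6 with C4, and C3 with C8. The one changed group stands on C3 on both sides of the reaction, directly on an atom whose bonds change; on the right-hand side, that atom is bonded to C1.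

Both reaction energies are defined alike: the difference between the separate, relaxed molecules of the two sides, with the left-hand side subtracted; reaction energies are ranked with their signs, the more negative being the lower, and not ranked at 1.0 kcal/mol or less apart; in the solvent model no structure is relaxed again: reactants and products stand as optimised in the gas phase; the four reaction energies are electronic energies, computed at B3LYP-D3(BJ)/def2-SVP.

Taken in the gas phase, the reaction energy is -37.4 kcal/mol in the hydrogen member's case and -39.1 kcal/mol in the methylthio member's, so that the methylthio member lies 1.7 kcal/mol lower.

For the reaction energy in a conductor-like polarizable continuum model of acetonitrile the calculation returns -35.1 kcal/mol for the hydrogen member and -37.4 kcal/mol for the methylthio member: a difference of 2.3 kcal/mol, and the methylthio member lies lower.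

The difference, the methylthio member's reaction energy less the hydrogen member's, is itself a reaction energy: that of a formal exchange, the methylthio member's reaction run forwards and the hydrogen member's run backwards.

Between the gas phase and the conductor-like model of acetonitrile the shifts in reaction energy are +2.3 kcal/mol for the hydrogen member, +1.7 kcal/mol for the methylthio member; with its sign, the difference is -1.7 kcal/mol before and -2.3 kcal/mol after the change, 0.6 kcal/mol apart.

Within the class (533 counted pairs from 315 reactions), 0.5 kcal/mol is the median size of a difference's change, 2.0 kcal/mol that of a reaction energy's shift; in eight pairs out of ten the change is 0.9 kcal/mol or less; for the 414 pairs that can be ranked in the gas phase, the ranking in the conductor-like model of acetonitrile is the same in 383, reversed in none and too close to call in 31; that count includes this pair.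

For one more pair from the class, the difference in the conductor-like model of acetonitrile can be put equal to the one in the gas phase, a rule that is off by 0.9 kcal/mol or less eight times out of ten; the lower member stays the lower in 383 of 414 pairs that can be ranked; for a single reaction energy the median shift is 2.0 kcal/mol, two times the difference's 0.5 kcal/mol or more; whether the continuum model is right in itself, these counts do not say.

For this pair the rule is off by 0.6 kcal/mol, a miss within the 0.9 kcal/mol that covers eight pairs in ten; and the methylthio member keeps the lower reaction energy from the gas phase to the conductor-like model of acetonitrile.

How often such an estimate holds was counted on some computed cases of the class; for further cases it may hold less often.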